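Let us start with what is drawn on the board. The reactant `C[CH:8]1[NH:4][O:9][N:3](O)[CH2:7]1` is a saturated ring of five atoms: C8, N4, O9, N3 and C7. C8 bears a methyl group and sits between N4 and C7. N4 carries one hydrogen. O9 is flanked by nitrogen on both sides, N4 and N3. N3 bears a hydroxyl group outside the ring, and C7 is a plain methylene. The products are `C/[CH:8]=[NH+:4]/[O-:9]` and `O[N:3]=[CH2:7]`. To get there, C8-C7 breaks and N3-O9 breaks. C8-N4 rises to a double bond in one fragment, and C7-N3 rises to a double bond in the other. The hydroxyl group stays on N3 and no hydrogen changes place.

What would we say with the structures alone? A forecaster who saw no numbers reasoned that both ring bonds would be cut in one pericyclic fragmentation, so it expected a single-stage path through one saddle point. The forecaster judged N3-O9 to be the weak bond, since it lies in a chain of nitrogen, oxygen and nitrogen with a further hydroxyl group on N3. It thought that C8-C7 was an ordinary saturated carbon-carbon bond that would give way only once the new pi bonds could pay for it. N3-O9 should therefore stretch before C8-C7. The forecaster reasoned that the charge-separated product would keep the fragmentation from being strongly downhill, so the transition state should sit midway. For the barrier, the forecaster argued that cutting a carbon-carbon bond should be costly, and it expected the weak nitrogen-oxygen bond to take something off that cost.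

Now we walk the path, and we need two conventions on the board. For the energies, barriers are counted from the minimum at the reactant end of the path; unless something else is named they are given in electronic energy, in the gas phase, at B3LYP-D3(BJ)/def2-SVP. For the bonds, bond orders are Wiberg bond orders in the IAO basis.

We stop near the reactant end and look at the two ring bonds side by side: at 24% of the stretch of the path in which the bonds change the electronic energy at B3LYP-D3(BJ)/def2-SVP in the gas phase is 4.4 kcal/mol above the minimum at the reactant end of the path, with C8-C7 at 1.56 Å (bond order 0.93), N3-O9 at 1.74 Å (0.70).

Next we want to know where the top of the hill is. In the calculation the transition state lies at 62% of the stretch of the path in which the bonds change. The climb to that point comes out as a barrier of 14.2 kcal/mol in electronic energy above the minimum at the reactant end of the path at B3LYP-D3(BJ)/def2-SVP in the gas phase. A single-point energy on the same geometries yields a barrier of 26.2 kcal/mol in electronic energy above the minimum at the reactant end of the path at ωB97M-V/def2-TZVP//B3LYP-D3(BJ)/def2-SVP in the gas phase. On the height of the hill, the blind forecast of 30.0 kcal/mol for the barrier in electronic energy above the minimum at the reactant end of the path at B3LYP-D3(BJ)/def2-SVP in the gas phase came out 15.8 kcal/mol too high.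

And the place of the saddle point, judged by the bonds themselves? The blind forecast that the transition state would be central holds: judged by how far the bond changes have come, the transition state is central.

Beyond the top we look at the same two bonds again, now with the fragments coming apart: at 75% of the stretch of the path in which the bonds change the electronic energy at B3LYP-D3(BJ)/def2-SVP in the gas phase is 10.6 kcal/mol above the minimum at the reactant end of the path, with C8-C7 at 2.15 Å (bond order 0.27), N3-O9 at 2.38 Å (0.16).

Do the two bonds go as a pair? We can mark where each one crosses its midpoint: N3-O9 reaches half of its change at 43% of the stretch of the path in which the bonds change, and C8-C7 reaches half of its change at 64% of that stretch. As for the sequence, the blind forecast that N3-O9 would change before C8-C7 along the path holds: along the path C8-C7 lags behind N3-O9.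

That leaves the form of the path as a whole. The forecast that the path would run in one stage does not hold: the path runs in two stages through a single transition state, with no minimum between them.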